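`COC(=O)C[N+:9]([B-:7](F)(F)[CH2:6][CH:5]=[CH2:1])=[CH2:2]>>COC(=O)C[N:9]([B:7](F)F)[CH2:2][CH2:1][CH:5]=[CH2:6]`

`CCC[N+:9]([B-:7](F)(F)[CH2:6][CH:5]=[CH2:1])=[CH2:2]>>CCC[N:9]([B:7](F)F)[CH2:2][CH2:1][CH:5]=[CH2:6]`

Taken from left to right as drawn, each of the two reactions is a transfer of the allyl group from boron to the imine carbon within the adduct of an allylborane with an imine, over a ring of six, giving an aminoborane.

One group separates the two reactions: N9 carries a (methoxycarbonyl)methyl group in the (methoxycarbonyl)methyl member and a propyl group in the propyl member. The left-hand side of each reaction is one molecule, in which N9 bears a positive formal charge and B7 a negative one. There, N9 is joined to B7 and doubly bonded to the terminal carbon C2, while B7 holds two fluorine atoms and an allyl chain of C6, C5 and C1, with its double bond between C5 and C1. The right-hand side is again one molecule, with no formal charge on N9 or B7. In both reactions, C1-C2 forms and C6-B7 breaks. C1-C5 drops to a single bond, C5-C6 rises to a double bond, and N9-C2 drops to a single bond. C2 thus carries the chain of C1, C5 and C6, which ends in a methylene at C6. On both sides the changed group stands directly on N9, an atom whose bonds change. In the (methoxycarbonyl)methyl member, one methylene carbon separates the ester group from N9. The propyl member has a plain three-carbon chain, attached to N9 at its end carbon.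

Lower means more negative or less positive, and a lower member is named only where the two differ by more than 1.0 kcal/mol; one definition serves both members: right-hand side less left-hand side, taken between the reactant and the product, each at its lowest located minimum; the structures of reactants and products were optimised once, at B3LYP-D3(BJ)/def2-SVP, and both levels use them; neither the kind of energy nor the medium changes: each number is an electronic reaction energy in the gas phase.

At B3LYP/def2-SVP the reaction energy of the (methoxycarbonyl)methyl member is -26.0 kcal/mol and that of the propyl member -25.9 kcal/mol: too close to call, the difference being 0.1 kcal/mol.

Taken at B3LYP-D3(BJ)/def2-SVP, the reaction energy is -26.1 kcal/mol in the (methoxycarbonyl)methyl member's case and -24.9 kcal/mol in the propyl member's; the (methoxycarbonyl)methyl member's reaction energy is the lower of the two, by 1.2 kcal/mol.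

The difference, the propyl member's reaction energy less the (methoxycarbonyl)methyl member's, is itself a reaction energy: that of a formal exchange, the propyl member's reaction run forwards and the (methoxycarbonyl)methyl member's run backwards.

Putting B3LYP-D3(BJ)/def2-SVP in place of B3LYP/def2-SVP shifts the (methoxycarbonyl)methyl member's reaction energy by -0.1 kcal/mol and the propyl member's by +1.0 kcal/mol; with its sign, the difference is +0.1 kcal/mol before and +1.2 kcal/mol after the change, 1.1 kcal/mol apart.

For this class the count runs over 182 pairs, which draw on 134 reactions: a reaction energy shifts by 0.6 kcal/mol in the median, a difference by 0.6 kcal/mol (sizes only); eight in ten differences change by 1.5 kcal/mol at most; a lower member can be named at B3LYP/def2-SVP in 123 pairs: at B3LYP-D3(BJ)/def2-SVP the same member is lower in 85, the other in 3, and the call is too close in 35; this pair was itself counted for the class.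

If a further pair from the class is to be judged, no correction is applied: the difference at B3LYP/def2-SVP is taken over at B3LYP-D3(BJ)/def2-SVP, and eight times out of ten that misses by 1.5 kcal/mol or less; in 85 of the 123 ranked pairs the lower member stays the same; here the difference is no steadier than a single reaction energy, whose median shift is 0.6 kcal/mol against 0.6 kcal/mol; what is measured is the change of level, not the error of either level.

In this pair the difference changes by 1.1 kcal/mol, within the rule's 1.5 kcal/mol; the call is too close at B3LYP/def2-SVP; at B3LYP-D3(BJ)/def2-SVP the lower reaction energy belongs to the (methoxycarbonyl)methyl member.

How often such an estimate holds was counted on some computed cases of the class; for further cases it may hold less often.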